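Six atoms make up the ring in which the bonds change at the saddle point of `Cl[C:6]1=[CH:3][CH:2]=[CH:4]C1.CCC(=O)/[CH:1]=[CH:5]\C>>CCC(=O)[C@@H:1]1[C@H:4]2C[C@:6](Cl)([CH:3]=[CH:2]2)[C@@H:5]1C`: C6, C3, C2, C4, C1 and C5. As drawn, from left to right, this step is a Diels-Alder reaction. In `Cl[C:6]1=[CH:3][CH:2]=[CH:4]C1` chlorine stands on C6, double bonds join C6 to C3 and C2 to C4, and a methylene carbon closes the five-membered ring between C4 and C6. In `CCC(=O)/[CH:1]=[CH:5]\C` the double bond joins C1 and C5, with the propanoyl group on C1 and a methyl group on C5. C6-C5 forms and C4-C1 forms. C5-C1 drops to a single bond, C6-C3 drops to a single bond, C2-C4 drops to a single bond, and C3-C2 rises to a double bond. The methylene carbon ends as a bridge between C4 and C6 of the product `CCC(=O)[C@@H:1]1[C@@H:4]2[CH:2]=[CH:3][C@@:6](Cl)(C2)[C@@H:5]1C`, with chlorine still on C6. The transition state is endo, with the propanoyl group as the reference group, and s-cis at the carbonyl group on C1.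

The saddle point and the minima on both sides were optimised at B3LYP-D3(BJ)/def2-SVP in the gas phase, and every other level is a single point on those geometries. How high is the barrier at the level of the geometry? How far does the number differ at each of the other levels? What is the reaction energy at each? Unless something else is named, an energy here is an electronic energy at B3LYP-D3(BJ)/def2-SVP in the gas phase and a barrier is counted from the separated molecules. Two of the other levels use the same basis set and come first. With B3LYP-D3(BJ)/def2-SVP as the reference, B3LYP/6-31G(d)//B3LYP-D3(BJ)/def2-SVP gives a barrier, counted from the separated molecules, that is 12.4 kcal/mol higher, in electronic energy in the gas phase. Staying on that basis set, with B3LYP-D3(BJ)/def2-SVP as the reference, M06-2X/6-31G(d)//B3LYP-D3(BJ)/def2-SVP gives a barrier, counted from the separated molecules, that is 2.0 kcal/mol higher, in electronic energy in the gas phase. The third level has a functional and a basis set of its own, and here with B3LYP-D3(BJ)/def2-SVP as the reference, ωB97X-D/def2-TZVP//B3LYP-D3(BJ)/def2-SVP gives a barrier, counted from the separated molecules, that is 7.9 kcal/mol higher, in electronic energy in the gas phase. Now the barriers themselves, in the same order of levels, with the level of the geometry in front. Level after level on the same structures (the saddle point and the minima on both sides, from B3LYP-D3(BJ)/def2-SVP), the barrier in electronic energy above the separated molecules in the gas phase reads 9.7 kcal/mol at B3LYP-D3(BJ)/def2-SVP, 22.1 kcal/mol at B3LYP/6-31G(d), 11.7 kcal/mol at M06-2X/6-31G(d) and 17.6 kcal/mol at ωB97X-D/def2-TZVP.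

The reaction energies come in the same order. The optimisation itself gives the step a reaction energy of -26.8 kcal/mol in electronic energy between the separate, relaxed molecules of the two sides at B3LYP-D3(BJ)/def2-SVP in the gas phase. A single point on the same minima yields a reaction energy of -15.4 kcal/mol in electronic energy between the separate, relaxed molecules of the two sides at B3LYP/6-31G(d)//B3LYP-D3(BJ)/def2-SVP in the gas phase. The next single point yields a reaction energy of -33.4 kcal/mol in electronic energy between the separate, relaxed molecules of the two sides at M06-2X/6-31G(d)//B3LYP-D3(BJ)/def2-SVP in the gas phase. The last one yields a reaction energy of -27.6 kcal/mol in electronic energy between the separate, relaxed molecules of the two sides at ωB97X-D/def2-TZVP//B3LYP-D3(BJ)/def2-SVP in the gas phase.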